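`CN(C)C(=O)[C@H:2]1[CH2:9][O:4][C:8]1=O>>CN(C)C(=O)[CH:2]=[CH2:9].O=[C:8]=[O:4]`

`O=[C:8]1[O:4][CH2:9][C@H:2]1OC(F)(F)F>>O=[C:8]=[O:4].FC(F)(F)O[CH:2]=[CH2:9]`

Taken from left to right as drawn, each of the two reactions is a loss of carbon dioxide from a beta-lactone ([2+2] cycloreversion to an alkene).

The dimethylcarbamoyl member and the trifluoromethoxy member share their reacting core: the left-hand side of each is one molecule, a beta-lactone with a four-membered ring. The ring atoms are C2, C9, O4 and C8, with C2 bonded to C8 and C9 bonded to O4, and C8 also carries the carbonyl oxygen outside the ring. The right-hand side of each is two molecules, carbon dioxide and an alkene. Carbon dioxide holds C8, O4 and that carbonyl oxygen; the alkene holds C2 and C9. The bonds C2-C8 and C9-O4 are gone on the right-hand side. C2-C9 rises to a double bond, and O4-C8 rises to a double bond. The one group changed is the group on C2. In the dimethylcarbamoyl member it is bonded to C2 through its carbonyl carbon, and in the trifluoromethoxy member through its oxygen. In both members it stands directly on C2, an atom whose bonds change: a ring carbon on the left-hand side, and on the right-hand side an alkene carbon whose partner C9 is the methylene end.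

A reaction energy is, for both members, the difference between the separate, relaxed molecules of the two sides, left-hand side subtracted from right-hand side; a difference of 1.0 kcal/mol or less is too close to call; above that, the lower reaction energy is the more negative or less positive one; at neither level is a structure relaxed again: reactants and products stand as optimised at B3LYP-D3(BJ)/def2-SVP; what is compared throughout is the electronic reaction energy in the gas phase. At B3LYP-D3(BJ)/def2-SVP, -8.5 kcal/mol is computed as the reaction energy of the dimethylcarbamoyl member, -16.7 kcal/mol as that of the trifluoromethoxy member; the difference comes to 8.2 kcal/mol, and the lower value belongs to the trifluoromethoxy member. The reaction energies at B3LYP-D3(BJ)/def2-TZVP are -14.4 kcal/mol (the dimethylcarbamoyl member) and -22.1 kcal/mol (the trifluoromethoxy member): a difference of 7.7 kcal/mol, and the trifluoromethoxy member lies lower. The difference, the trifluoromethoxy member's reaction energy less the dimethylcarbamoyl member's, is itself a reaction energy: that of a formal exchange, the trifluoromethoxy member's reaction run forwards and the dimethylcarbamoyl member's run backwards. The dimethylcarbamoyl member's reaction energy shifts by -5.9 kcal/mol between B3LYP-D3(BJ)/def2-SVP and B3LYP-D3(BJ)/def2-TZVP; the trifluoromethoxy member's shifts by -5.4 kcal/mol; the difference reads -8.2 kcal/mol at B3LYP-D3(BJ)/def2-SVP and -7.7 kcal/mol at B3LYP-D3(BJ)/def2-TZVP and so changes by 0.5 kcal/mol. For this class the count runs over 196 pairs, which draw on 106 reactions: by size, reaction energies shift by 5.7 kcal/mol in the median and differences change by 0.3 kcal/mol; eight in ten differences change by no more than 0.6 kcal/mol; 140 pairs can be ranked at B3LYP-D3(BJ)/def2-SVP, and at B3LYP-D3(BJ)/def2-TZVP the ranking is unchanged in 133, reversed in none and lost, as too close, in 7; the pairs counted for the class include this pair. On a further pair from this class, the difference at B3LYP-D3(BJ)/def2-TZVP can be put equal to the one at B3LYP-D3(BJ)/def2-SVP, a rule that is off by 0.6 kcal/mol or less eight times out of ten; of the 140 ranked pairs the ranking survives in 133; for a single reaction energy the median shift is 5.7 kcal/mol: at least twice a difference's 0.3 kcal/mol; the 0.6 kcal/mol reflects how the differences scatter, not how accurate either level is. Held against that rule, this pair's difference changes by 0.5 kcal/mol, within the rule's 0.6 kcal/mol; the trifluoromethoxy member stays the lower member, at B3LYP-D3(BJ)/def2-SVP and at B3LYP-D3(BJ)/def2-TZVP.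

How often such an estimate holds was counted on some computed cases of the class; for further cases it may hold less often.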